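Start with the groups on the reacting atoms, as drawn: `CC(=O)/[CH:3]=[N+:1](/C)[CH2-:5].O=[N+]([O-])[CH:9]=[CH2:7]>>CC(=O)[C@@H:3]1[N:1](C)[CH2:5][C@@H:9]([N+](=O)[O-])[CH2:7]1`. C3 carries an acetyl group and sits on N1, which also bears a methyl group. C5 is a methylene end on the same nitrogen, and the drawing puts the positive charge on N1 and the negative charge on C5. In the other molecule, C9 carries the nitro group, and C7 is a plain methylene end double-bonded to it.

As drawn, from left to right, this step is a 1,3-dipolar cycloaddition of an azomethine ylide to an alkene.

Partner A is `[CH2-:5]/[N+:1](C)=[CH:3]\C(C)=O`, which bears N1, C3 and C5, and partner B is `[CH2:7]=[CH:9][N+](=O)[O-]`, which bears C7 and C9. Which bonds have to change? Two bonds form, C3-C7 and C5-C9, and C7-C9 drops to a single bond, as does C3-N1. The product is a five-membered ring with one nitrogen in it, and it keeps the acetyl and nitro groups.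

What would you predict from the drawing alone? The forecaster reasoned that the nitro group would drain electron density from C7. It reasoned that the acetyl group would pull charge away from C3, which would leave C5 the more nucleophilic end, but this ranking is probably mistaken: in such an ylide the enolate-like C3 is usually the more nucleophilic end. The forecaster argued that C3 would still meet the very electrophilic C7, and that this approach should carry the system to the saddle point. The forecaster expected C3-C7 to be well developed there, while C5-C9 should lag behind. C3-C7 should then be the shorter of the two distances. The forecaster judged that a reactive ylide and a good nitroalkene acceptor should give a low barrier, but that what it took for a mismatched pairing of the ends should add to it.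

So what does the saddle point look like? The optimised structure has lengths of 2.24 Å for C3-C7 and 2.45 Å for C5-C9 at the transition state. On the distance to C7, the forecast of 2.20 Å for C3-C7 was 0.04 Å too short, which counts as a hit. As for the other new bond, the forecast of 2.55 Å for C5-C9 was 0.10 Å too long, which counts as a hit.

How far has each bond come? The charges are IAO charges and the bond orders are of Wiberg's kind, in the IAO basis, at B3LYP-D3(BJ)/def2-SVP. The calculation finds C3-C7 with a bond order of 0.36 at the transition state and C5-C9 with a bond order of 0.22. C3-C7 stands at 31% of its change in bond order, and C5-C9 stands at 20% of its change in bond order. The blind forecast that C3-C7 would be further along than C5-C9 at the transition state has the numbers leaning in its favour: they put C3-C7 ahead, though not by enough on every measure for a firm call. Look also at two bonds already present: the same structure has C7-C9 with a bond order of 1.51 at the transition state and C5-N1 with a bond order of 1.46.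

Where does this point lie along the path? The saddle point is early, and the two forming bonds have made 25% of their change in bond order on average at the transition state. The path has a single stage.

Which partner gives up charge? Partner A has given up 0.26 e of charge at the transition state, and partner B has taken up 0.26 e of charge at the transition state.

Now the energies. What follows is electronic energy at ωB97X-D/def2-TZVP on geometries from B3LYP-D3(BJ)/def2-SVP in the gas phase wherever nothing else is named, with each barrier counted from the complex of the two partners. And the frontier orbitals? The gap from the HOMO of partner B to the LUMO of partner A at B3LYP-D3(BJ)/def2-SVP, 6.9 eV, is larger than the gap from the HOMO of partner A to the LUMO of partner B at B3LYP-D3(BJ)/def2-SVP, 2.5 eV.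

What does it cost to bend each partner into shape? The electronic distortion energy of partner B at B3LYP-D3(BJ)/def2-SVP in the gas phase, 7.2 kcal/mol, is smaller than that of partner A, 8.5 kcal/mol. The two distorted partners then meet with an electronic interaction energy of -25.2 kcal/mol between the two distorted partners at the transition state at B3LYP-D3(BJ)/def2-SVP in the gas phase.

How high is the climb? The calculation gives a 5.2 kcal/mol barrier in electronic energy above the complex of the two partners at ωB97X-D/def2-TZVP//B3LYP-D3(BJ)/def2-SVP in the gas phase. The blind forecast of 9.5 kcal/mol for the barrier in electronic energy above the complex of the two partners at ωB97X-D/def2-TZVP//B3LYP-D3(BJ)/def2-SVP in the gas phase was 4.3 kcal/mol too high.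

And where does the step end? It ends with a reaction energy of -47.9 kcal/mol in electronic energy between the minima at the two ends of the path at ωB97X-D/def2-TZVP//B3LYP-D3(BJ)/def2-SVP in the gas phase.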